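The ring of atoms in which the bonds change in `CC[CH:8]=[N+:7]=[N-:2].CC(C)(C)[C:9]#[C:1]C>>CC[C@H:8]1[N:7]=[N:2][C:9](C(C)(C)C)=[C:1]1C` has five members: C8, N7 and N2 from the diazo compound, C9 and C1 from the alkyne. C8 carries an ethyl group and a hydrogen. N7 bears the formal positive charge and N2 the formal negative charge. C9 carries a tert-butyl group and C1 a methyl group. Two bonds form: C8-C1 closes one side of the ring and N2-C9 the other. C8-N7 drops to a single bond, and C1-C9, triple in the alkyne, stands as a double bond in the product.

As drawn, from left to right, this step is a 1,3-dipolar cycloaddition of a diazo compound to an alkyne.

One saddle point lies between these structures. How high is it, and which number carries the name of barrier? How far does that number move with the kind of energy, with the level of theory and with the medium?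

The height comes first. For the numbers from here on, unless something else is named, an energy here is an electronic energy at ωB97M-V/def2-TZVP on geometries from B3LYP-D3(BJ)/def2-SVP in the gas phase and a barrier is counted from the complex of the two partners. The calculation finds a barrier that comes to 21.3 kcal/mol above the complex of the two partners, in electronic energy at ωB97M-V/def2-TZVP//B3LYP-D3(BJ)/def2-SVP in the gas phase.

What does each further term in the energy do to that number? Zero-point energy comes in next, with a barrier that comes to 21.7 kcal/mol above the complex of the two partners, in electronic energy with zero-point energy at ωB97M-V/def2-TZVP//B3LYP-D3(BJ)/def2-SVP in the gas phase. Enthalpy brings a barrier that comes to 20.5 kcal/mol above the complex of the two partners, in enthalpy at ωB97M-V/def2-TZVP//B3LYP-D3(BJ)/def2-SVP in the gas phase.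

The quantity that enters the rate constant of a step is the difference between the saddle point and its starting minimum once all thermal terms at a given temperature and pressure are counted in. With harmonic modes, the step has a barrier that comes to 25.3 kcal/mol above the complex of the two partners, in free energy (harmonic, 1 atm) at ωB97M-V/def2-TZVP//B3LYP-D3(BJ)/def2-SVP in the gas phase. The other standard state gives a barrier that comes to 25.3 kcal/mol above the complex of the two partners, in free energy (harmonic, 1 M) at ωB97M-V/def2-TZVP//B3LYP-D3(BJ)/def2-SVP in the gas phase.

How much hangs on the treatment of the low modes? Grimme's treatment gives a barrier that comes to 23.5 kcal/mol above the complex of the two partners, in free energy (low modes after Grimme, 1 atm) at ωB97M-V/def2-TZVP//B3LYP-D3(BJ)/def2-SVP in the gas phase. Its counterpart at the other standard state gives a barrier that comes to 23.5 kcal/mol above the complex of the two partners, in free energy (low modes after Grimme, 1 M) at ωB97M-V/def2-TZVP//B3LYP-D3(BJ)/def2-SVP in the gas phase.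

What do other levels of theory make of the same structures? Side by side, one set of structures, the saddle point and the minima on both sides as optimised at B3LYP-D3(BJ)/def2-SVP, gives a barrier in electronic energy above the complex of the two partners in the gas phase of 19.5 kcal/mol at B3LYP-D3(BJ)/def2-SVP, 20.6 kcal/mol at B3LYP-D3(BJ)/def2-TZVP, 19.6 kcal/mol at PBE0-D3(BJ)/def2-TZVP, 22.6 kcal/mol at ωB97X-D/6-311+G(d,p) and 21.3 kcal/mol at ωB97M-V/def2-TZVP. Each shift is counted from the level that produced the geometries. Going from B3LYP-D3(BJ)/def2-SVP to B3LYP-D3(BJ)/def2-TZVP//B3LYP-D3(BJ)/def2-SVP, in electronic energy in the gas phase, raises the barrier, counted from the complex of the two partners, by 1.1 kcal/mol. In the same comparison, going from B3LYP-D3(BJ)/def2-SVP to PBE0-D3(BJ)/def2-TZVP//B3LYP-D3(BJ)/def2-SVP, in electronic energy in the gas phase, moves the barrier, counted from the complex of the two partners, by 0.1 kcal/mol: the two values count as about the same. The third comparison runs the same way: going from B3LYP-D3(BJ)/def2-SVP to ωB97X-D/6-311+G(d,p)//B3LYP-D3(BJ)/def2-SVP, in electronic energy in the gas phase, raises the barrier, counted from the complex of the two partners, by 3.1 kcal/mol.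

What does a continuum around the molecules do to the barrier? Four models answer this, two for each of two media. At B3LYP-D3(BJ)/def2-SVP, in electronic energy, a conductor-like polarizable continuum model of acetonitrile in place of the gas phase moves the barrier, counted from the complex of the two partners, by 0.6 kcal/mol: the two values count as about the same. With the second model of that medium, at B3LYP-D3(BJ)/def2-SVP, in electronic energy, the SMD (solvation model based on density) continuum model of acetonitrile in place of the gas phase moves the barrier, counted from the complex of the two partners, by 0.4 kcal/mol: the two values count as about the same. For the other medium, at B3LYP-D3(BJ)/def2-SVP, in electronic energy, a conductor-like polarizable continuum model of toluene in place of the gas phase moves the barrier, counted from the complex of the two partners, by 0.3 kcal/mol: the two values count as about the same. Its second model completes the set: at B3LYP-D3(BJ)/def2-SVP, in electronic energy, the SMD (solvation model based on density) continuum model of toluene in place of the gas phase moves the barrier, counted from the complex of the two partners, by 0.2 kcal/mol: the two values count as about the same.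

Where does the step lead? It closes the ring of `CC[C@H]1N=NC(C(C)(C)C)=C1C`.

The step has a -52.3 kcal/mol reaction energy between the minima at the two ends of the path, in electronic energy at ωB97M-V/def2-TZVP//B3LYP-D3(BJ)/def2-SVP in the gas phase.

The same minima show a -48.0 kcal/mol reaction energy between the minima at the two ends of the path, in electronic energy at B3LYP-D3(BJ)/def2-SVP in the gas phase.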